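`C[Si](C)(C)[N:4]=[N+:6]=[N-:9].FC(F)(F)OC[C:5]#[CH:1]`

Five atoms make up the ring in which the bonds change, N4, N6 and N9 of the azide with C5 and C1 of the alkyne, and the reaction as drawn is `C[Si](C)(C)[N:4]=[N+:6]=[N-:9].FC(F)(F)OC[C:5]#[CH:1]>>C[Si](C)(C)[n:4]1[n:6][n:9][c:5](COC(F)(F)F)[cH:1]1`. The step drawn here, read from left to right, is a 1,3-dipolar cycloaddition of an azide to an alkyne. One partner, `C[Si](C)(C)[N:4]=[N+:6]=[N-:9]`, is a chain of three nitrogen atoms: N4 carries the trimethylsilyl group, N6 in the middle bears the formal positive charge, and the terminal N9 bears the formal negative charge. The other partner, `[CH:1]#[C:5]COC(F)(F)F`, holds a carbon-carbon triple bond between C5 and C1: C1 is the terminal carbon and carries the hydrogen atom, while C5 carries a methylene group linked through oxygen to the trifluoromethyl group. Two bonds form. N4-C1 forms between the nitrogen that carries silicon and the terminal carbon; N9-C5 forms between the terminal nitrogen and the carbon that carries the side chain. In the product, `C[Si](C)(C)[n:4]1[cH:1][c:5](COC(F)(F)F)[n:9][n:6]1`, a five-membered ring holds these atoms, with the trimethylsilyl group on N4, the side chain on C5 and the hydrogen atom on C1. Each of N4-N6, N6-N9 and C1-C5 joins the same two atoms on both sides of the drawing. What the drawing leaves open is how high the path climbs, where along it the transition state stands and how far the two forming bonds have come there.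

Unless something else is named, barriers are counted from the complex of the two partners and given in electronic energy, in the gas phase, at B3LYP-D3(BJ)/def2-SVP. By bond order is meant the Wiberg bond order in the IAO basis. The pairs of atoms to watch are N4 with C1 and N9 with C5: once 2% of the stretch of the path in which the bonds change lies behind, the electronic energy at B3LYP-D3(BJ)/def2-SVP in the gas phase has come to 12.6 kcal/mol above the complex of the two partners; N4-C1 measures 2.41 Å (bond order 0.08), N9-C5 measures 2.55 Å (0.06). Where does the transition state lie on the way? 32% of the stretch of the path in which the bonds change lies before the transition state. How far have the two forming bonds come at that point? The two forming bonds have made 23% of their change in bond order at the transition state, on average: by that measure (under 40% early, over 60% late) it is early; where it lies on the way, in per cent of the stretch, is another measure. How high does the path stand there? The calculation gives a barrier of 19.2 kcal/mol above the complex of the two partners, in electronic energy at B3LYP-D3(BJ)/def2-SVP in the gas phase, and beside it stands a barrier of 22.9 kcal/mol above the complex of the two partners, in electronic energy at ωB97M-V/def2-TZVP//B3LYP-D3(BJ)/def2-SVP in the gas phase. The path has a single stage. The same two pairs of atoms, N4 with C1 and N9 with C5, come up again: once 74% of the stretch of the path in which the bonds change lies behind, the electronic energy at B3LYP-D3(BJ)/def2-SVP in the gas phase has come to 13.3 kcal/mol below the complex of the two partners; N4-C1 measures 1.67 Å (bond order 0.93), N9-C5 measures 1.73 Å (0.91). The point at 74% of that stretch is not the path's end: its energy stands 51.5 kcal/mol above the minimum at the product end of the path. The step has a reaction energy of -64.8 kcal/mol between the minima at the two ends of the path, in electronic energy at B3LYP-D3(BJ)/def2-SVP in the gas phase.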